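Start with what is drawn in `C/[C:2]([C:5]#N)=[C:9](\C)[CH:8]=O`. C2 and C9 are the two ends of a carbon-carbon double bond. C2 carries a methyl group and the cyano group, whose carbon is C5. C9 carries a methyl group and the aldehyde group, whose carbon is C8. Each alkene carbon therefore holds one methyl group and one group that is attached through carbon.

The products are `C[C:2]#[C:9]C` and `N#[C:5][CH:8]=O`. To get there, C2-C5 breaks and C9-C8 breaks, and the two freed carbons join, so that C8-C5 forms. The two methyl groups stay where they are. C9-C2, drawn as a double bond in the starting material, is drawn as a triple bond in the alkyne. At the saddle point the reacting atoms C2, C5, C8 and C9 form a ring of four atoms.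

The saddle point and the minima on both sides of it were optimised at B3LYP-D3(BJ)/def2-SVP; each further level is a single point on those geometries. For a chemist who reads a barrier in a paper, the questions are plain. How high is the climb for this step? What does each of the named levels give for it? How many kilocalories lie between the geometry's own level and each of the two levels with the triple-zeta basis set?

A word on bookkeeping comes before any number: energies are given in electronic energy at B3LYP-D3(BJ)/def2-SVP in the gas phase, unless something else is named, and a barrier is counted from the minimum at the reactant end of the path.

For the climb out of the starting alkene, on the geometries optimised at B3LYP-D3(BJ)/def2-SVP, the saddle point's and those of the minima on both sides, the barrier in electronic energy above the minimum at the reactant end of the path in the gas phase comes to 93.5 kcal/mol at B3LYP-D3(BJ)/def2-SVP, 93.1 kcal/mol at B3LYP/def2-SVP, 94.3 kcal/mol at M06-2X/def2-TZVP and 93.9 kcal/mol at ωB97M-V/def2-TZVP.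

Next comes the energy of the step from end to end. The geometry's own level yields a 45.7 kcal/mol reaction energy in electronic energy between the minima at the two ends of the path at B3LYP-D3(BJ)/def2-SVP in the gas phase. With the dispersion term left out, the result is a 44.0 kcal/mol reaction energy in electronic energy between the minima at the two ends of the path at B3LYP/def2-SVP//B3LYP-D3(BJ)/def2-SVP in the gas phase. The third level returns a 42.2 kcal/mol reaction energy in electronic energy between the minima at the two ends of the path at M06-2X/def2-TZVP//B3LYP-D3(BJ)/def2-SVP in the gas phase. The fourth returns a 43.6 kcal/mol reaction energy in electronic energy between the minima at the two ends of the path at ωB97M-V/def2-TZVP//B3LYP-D3(BJ)/def2-SVP in the gas phase.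

Now the shifts of the barrier, taken in the same order. For the dispersion term, at B3LYP-D3(BJ)/def2-SVP, in electronic energy, the D3(BJ) dispersion term moves the barrier, counted from the minimum at the reactant end of the path, by 0.4 kcal/mol, which counts as about the same. For the third level, in electronic energy in the gas phase, the change from B3LYP-D3(BJ)/def2-SVP to M06-2X/def2-TZVP//B3LYP-D3(BJ)/def2-SVP moves the barrier, counted from the minimum at the reactant end of the path, by 0.8 kcal/mol, which counts as about the same. For the fourth, in electronic energy in the gas phase, the change from B3LYP-D3(BJ)/def2-SVP to ωB97M-V/def2-TZVP//B3LYP-D3(BJ)/def2-SVP moves the barrier, counted from the minimum at the reactant end of the path, by 0.4 kcal/mol, which counts as about the same.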